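`C=C(C)[CH:1]([O:7][CH3:5])[O:2]C`

Begin with the ring of four reacting atoms at the saddle point, C1, O2, C5 and O7, and with the reaction it belongs to: `C=C(C)[CH:1]([O:7][CH3:5])[O:2]C>>C=C(C)[CH:1]=[O:7].C[O:2][CH3:5]`. The bonds that change in this step: a carbon-oxygen bond forms, two carbon-oxygen bonds break and a carbon-oxygen single bond becomes a double bond; the members of its class, steps that start from one molecule, drawn from two public data sets and recomputed here, share this pattern. The class takes in which changing bonds share an atom and leaves out all else in a structure; in size the members go up to 10 non-hydrogen atoms.

What do you have on the left? You have an acetal, a single molecule in which C1 bears one hydrogen and two oxygens, O2 and O7. Each of these oxygens carries a methyl group: the methyl carbon on O7 is C5, and the methyl carbon on O2 has no label. The fourth substituent on C1 is an alkenyl carbon, which bears a methyl group and a methylene end. Are there formal charges to keep track of? None is drawn on any of the three species.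

Which bonds change at C5? C5-O7 breaks and C5-O2 forms. And at C1? O2-C1 breaks and C1-O7 rises to a double bond. What is new on the right, then? There are two molecules. In the aldehyde, C1 bears its hydrogen, the alkenyl carbon and a doubly bonded O7. In dimethyl ether, O2 bears two methyl groups, one of them C5.

Measured from the minimum at the reactant end of the path, the two barriers share one level, B3LYP-D3(BJ)/def2-SVP in the gas phase, which also gave geometries and harmonic frequencies; in this class one molecule passes through the saddle point. No vibration is ever at rest; what all of them keep at absolute zero is the zero-point energy, and its change enters the barrier. This step's barrier is 73.8 kcal/mol in electronic energy and 70.8 kcal/mol with zero-point energy: a correction of -3.0 kcal/mol. Over 110 counted steps of the class: a median correction of -2.7 kcal/mol, -3.4 kcal/mol to -1.6 kcal/mol for four in five; this step's correction lies inside that range. Taking 2.7 kcal/mol off the electronic barrier of each of these steps gave the one with zero-point energy to within 1.1 kcal/mol in at least four cases in five: the margin to keep. Checked on this step itself: 71.1 kcal/mol from the rule, 70.8 kcal/mol from the calculation, a distance of 0.3 kcal/mol, inside the margin.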